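`C[N:9]=[N+:1]=[N-:4].O=[N+]([O-])c1cccc([C:5]#[CH:8])c1`

Bonds to make: N9-C8 and N4-C5. Nothing is drawn as breaking outright, though N9-N1, N1-N4 and C8-C5 are drawn differently on the two sides. The reaction as drawn: `C[N:9]=[N+:1]=[N-:4].O=[N+]([O-])c1cccc([C:5]#[CH:8])c1>>C[n:9]1[n:1][n:4][c:5](-c2cccc([N+](=O)[O-])c2)[cH:8]1`. The step drawn here, read from left to right, is a 1,3-dipolar cycloaddition of an azide to an alkyne.

Labels are easy to swap here, and I write them out once for later. On the azide side, N9 carries the methyl group, N1 is the middle nitrogen with the formal plus charge, and N4 is the terminal nitrogen with the formal minus charge. N9-N1 and N1-N4 are the two double bonds drawn there. On the alkyne side, C5 carries the benzene ring and C8 carries the hydrogen, with C8-C5 as the triple bond between them. The nitro group stands meta to the alkyne on that benzene ring and is drawn the same on both sides. Linking N9 to C8 and N4 to C5 closes a ring of five atoms in the drawn product: N9, N1, N4, C5, C8. That ring holds the methyl group on N9, the benzene ring on C5 and the hydrogen on C8, while N1 and N4 carry no substituent.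

From here on I go by the calculation, and its setting goes down once. The setting, unless another is named: electronic energy, B3LYP-D3(BJ)/def2-SVP, the gas phase; a barrier is measured from the complex of the two partners. By bond order is meant the Wiberg bond order in the IAO basis, by charge the IAO charge.

Look at N9-C8 and N4-C5: at 26% of the stretch of the path in which the bonds change the electronic energy at B3LYP-D3(BJ)/def2-SVP in the gas phase is 18.6 kcal/mol above the complex of the two partners, with N9-C8 at 2.17 Å (bond order 0.26), N4-C5 at 2.32 Å (0.22).

How high is the barrier? In the calculation the climb comes out as a barrier in electronic energy above the complex of the two partners at B3LYP-D3(BJ)/def2-SVP in the gas phase that comes to 18.8 kcal/mol, and beside it stands a barrier in electronic energy above the complex of the two partners at ωB97M-V/def2-TZVP//B3LYP-D3(BJ)/def2-SVP in the gas phase that comes to 22.6 kcal/mol.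

Where does the transition state lie? The transition state comes at 30% of the stretch of the path in which the bonds change.

How far have the two forming bonds got there? The two forming bonds have made 21% of their change in bond order at the transition state, on average: by that measure (under 40% early, over 60% late) it is early; where it lies on the way, in per cent of the stretch, is another measure. The path runs in one stage.

N9 and N4 are the atoms that take the new partners; N1 stays between them. Then N9-C8 and N4-C5 again: at 97% of the stretch of the path in which the bonds change the electronic energy at B3LYP-D3(BJ)/def2-SVP in the gas phase is 52.6 kcal/mol below the complex of the two partners, with N9-C8 at 1.43 Å (bond order 1.20), N4-C5 at 1.47 Å (1.20).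

The path goes on beyond the point at 97% of that stretch: the energy there is still 19.1 kcal/mol above the minimum at the product end of the path. The calculation gives a reaction energy in electronic energy between the minima at the two ends of the path at B3LYP-D3(BJ)/def2-SVP in the gas phase that comes to -71.7 kcal/mol.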